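On seeing the structures, a forecaster's first thought would go to the nitrogen that carries the negative charge. The reaction as drawn is `C[C:9](=O)[O:7][N-:2][C:5](=[O:6])[c:8]1c(F)c(F)c(F)c(F)c1F>>C[C:9](=O)[O-:7].Fc1c(F)c(F)[c:8]([N:2]=[C:5]=[O:6])c(F)c1F`. As drawn, from left to right, this step is a Lossen rearrangement of an O-acyl hydroxamate anion to an isocyanate and a carboxylate ion.

What can be read off the drawing? In the anion, N2 has two neighbours: the oxygen O7 of the acetyl side and the carbonyl carbon C5. C5 also bears O6 and the pentafluorophenyl ring, which is attached through its carbon C8. On the product side, acetate stands apart and N2 sits between C8 and C5 in the isocyanate. As drawn, two bonds break and one forms: N2-O7 breaks, C8-C5 breaks and C8-N2 forms. C5-N2 rises to a double bond.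

How high should the barrier be? Acetate should be a good leaving group, and that should help. The negative charge on N2 should also push electron density toward the breaking bond to oxygen. The forecaster reasoned that the aryl ring would assist the shift by donating density to nitrogen as the oxygen left. It reasoned that five fluorine atoms would withdraw that density and make the ring a reluctant migrator. The forecaster concluded that the barrier should be noticeably above that of a plain phenyl ring. The forecaster argued that the polar continuum would stabilise the delocalized anion, and that this would slightly add to the cost of the climb.

What should the transition state look like? The forecaster pictured N2-O7 stretched until nearly broken. It pictured C8 bridging C5 and N2, with C8-C5 stretched as well. The forecaster concluded that a poor migrating group would push the transition state toward the product side. It judged that the structure would be late, with isocyanate character already developed.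

Now the calculation, starting with the bond that holds the ring to the carbonyl carbon. The anion has C8-C5 measuring 1.53 Å at the reactant end of the path. The optimised saddle point has C8-C5 measuring 1.65 Å at the transition state. The forecast of 1.98 Å for C8-C5 came out 0.33 Å too long.

The bond to the departing oxygen is the next question. Here the computed structures give N2-O7 measuring 1.45 Å at the reactant end of the path, and then N2-O7 measuring 2.12 Å at the transition state. The forecast of 1.92 Å for N2-O7 came out 0.20 Å too short.

What of the bond that has to form? The saddle point shows C8-N2 measuring 1.84 Å, and the isocyanate has C8-N2 measuring 1.37 Å at the product end of the path.

How is the charge shared out, and how far have the bonds come? Bond orders are Wiberg bond orders in the IAO basis and charges are IAO charges, at B3LYP-D3(BJ)/ma-def2-SVP (with p functions on hydrogen). The departing oxygen has a charge of -0.28 e on O7 at the reactant end of the path, and then a charge of -0.58 e on O7 at the transition state. The nitrogen has a charge of -0.38 e on N2 at the reactant end of the path, and then a charge of -0.28 e on N2 at the transition state.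

The three bonds that form or break show C8-N2 with a bond order of 0.42, C8-C5 with a bond order of 0.60 and N2-O7 with a bond order of 0.27. Around them stand C5-N2 with a bond order of 1.64, C5-O6 with a bond order of 1.65 and C9-O7 with a bond order of 1.37. Measured against the two ends of the path, N2-O7 has made 71% of its change in bond order. Beside it, C8-N2 has made 37% of its change in bond order, and C8-C5 has made 34% of its change in bond order. The three forming and breaking bonds have made 48% of their change in bond order on average. The blind forecast that the transition state would be late does not hold: the transition state is central.

That leaves the energy of the step. The level is PBE0-D3(BJ)/def2-TZVP//B3LYP-D3(BJ)/ma-def2-SVP (with p functions on hydrogen) in a conductor-like polarizable continuum model of water and the energies are given in electronic energy, unless something else is named; a barrier is counted from the minimum at the reactant end of the path; the geometries were optimised in that medium too. Across the whole step the calculation arrives at a reaction energy in electronic energy between the minima at the two ends of the path at PBE0-D3(BJ)/def2-TZVP//B3LYP-D3(BJ)/ma-def2-SVP (with p functions on hydrogen) in a conductor-like polarizable continuum model of water that comes to -26.8 kcal/mol.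

How high is the climb to the saddle point? Keeping the structures of the saddle point and of the minima on both sides as B3LYP-D3(BJ)/ma-def2-SVP (with p functions on hydrogen) gave them, the barrier in electronic energy above the minimum at the reactant end of the path in a conductor-like polarizable continuum model of water is 29.8 kcal/mol at B3LYP-D3(BJ)/ma-def2-SVP (with p functions on hydrogen), 27.0 kcal/mol at B3LYP-D3(BJ)/def2-TZVP, 32.8 kcal/mol at ωB97M-V/def2-TZVP, 31.8 kcal/mol at ωB97X-D/def2-TZVP and 29.9 kcal/mol at PBE0-D3(BJ)/def2-TZVP. The blind forecast of 26.0 kcal/mol for the barrier in electronic energy above the minimum at the reactant end of the path at PBE0-D3(BJ)/def2-TZVP//B3LYP-D3(BJ)/ma-def2-SVP (with p functions on hydrogen) in a conductor-like polarizable continuum model of water came out 3.9 kcal/mol too low.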